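`CCC[C@H:10]1[CH2:8][C@H:1]2[CH:11]=[CH:4][C@@H:9]1[CH:3]=[CH:6]2`

The reactant carries one substituent, a propyl group, and it stands on C10, which is bonded to the methylene carbon C8 in a saturated two-carbon bridge: `CCC[C@H:10]1[CH2:8][C@H:1]2[CH:11]=[CH:4][C@@H:9]1[CH:3]=[CH:6]2>>CCC[CH:10]=[CH2:8].[cH:1]1[cH:11][cH:4][cH:9][cH:3][cH:6]1`. The step drawn here, read from left to right, is a retro-Diels-Alder loss of an alkene from a bicyclooctadiene to an arene. The two bridgehead carbons are C1 and C9, each bearing one hydrogen and no other group. Three bridges span them. One is the saturated pair, with C8 bonded to C1 and C10 bonded to C9. The other two are alkene bridges: the double bond C11-C4, with C11 on C1 and C4 on C9, and the double bond C3-C6, with C6 on C1 and C3 on C9. Each of these four alkene carbons bears one hydrogen. As drawn, C1, C11, C4, C9, C3 and C6 already make up a six-membered ring, and its two double bonds share no atom. The molecule is a neutral hydrocarbon, with no heteroatom, no formal charge and no second substituent anywhere in the drawing. C1, C9 and C10 are drawn as stereocentres, and the products hold none. Two bonds break, C1-C8 and C9-C10, and these are the bonds that tie the saturated bridge to the ring. C10-C8 rises to a double bond. Within the ring, C1-C11, C1-C6, C4-C9 and C9-C3 gain double-bond character, and C11-C4 and C3-C6 drop to arene ring bonds. What is new is a benzene ring, each of its six carbons bearing one hydrogen, and a terminal alkene in which C10 bears the propyl group and one hydrogen and C8 bears two hydrogens. The geometries come from B3LYP-D3(BJ)/def2-SVP; the barriers, electronic energies in the gas phase, count from the reactant at its lowest located minimum. The barrier of this step: 28.2 kcal/mol at B3LYP-D3(BJ)/def2-SVP; 35.1 kcal/mol at ωB97M-V/def2-TZVP; the move, +6.9 kcal/mol. In its class, 78 steps computed alike, the same change comes to +6.8 kcal/mol in the median and to between +6.0 kcal/mol and +8.0 kcal/mol in eight of ten: this step lies inside that span. In eight of ten or more of these steps the class's median, added to the barrier at B3LYP-D3(BJ)/def2-SVP, gave the barrier at ωB97M-V/def2-TZVP to within 1.2 kcal/mol: on a next step of the class computed alike allow for that much. For this step the sum is 35.0 kcal/mol and the barrier at ωB97M-V/def2-TZVP 35.1 kcal/mol: 0.1 kcal/mol apart, within the allowance.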